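I look at the drawing first: `C[N:1]=[N+:8]=[N-:9].N#CC[CH:4]=[CH2:5]>>C[N:1]1[N:8]=[N:9][C@@H:4](CC#N)[CH2:5]1`. N1 carries a methyl group. N8 stands in the middle of the azide chain and carries no group. N9 is the terminal nitrogen and is bare as well. On the other partner, C4 carries a cyanomethyl group and C5 is a methylene end. The cyano group stands one methylene away from the double bond. Now the bonds. N1-C5 forms. N9-C4 forms. C5-C4 drops to a single bond, and N1-N8 drops to a single bond. The drawn product holds a ring of five atoms: N1, N8, N9, C4 and C5.

The step drawn here, read from left to right, is a 1,3-dipolar cycloaddition of an azide to an alkene.

How high is the climb? I start with what the forecaster made of these structures. The forecaster judged both partners unactivated. The forecaster reasoned that the cyano group would pull only mildly across the methylene. It thought that the group would not conjugate with the alkene. The forecaster concluded that neither partner would narrow the frontier orbital gap much. The barrier should then get no help from either side.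

And the far end of the step? The forecaster reasoned that two pi bonds would be traded for two new sigma bonds. It expected one nitrogen-nitrogen double bond to stay in the ring. The reaction energy should then be negative.

I settle the terms next: energies are given in electronic energy at ωB97M-V/def2-TZVP//B3LYP-D3(BJ)/def2-SVP in the gas phase and a barrier is counted from the separated molecules, unless something else is named. Now I commit to a number. The calculation finds a barrier that comes to 16.9 kcal/mol above the separated molecules, in electronic energy at ωB97M-V/def2-TZVP//B3LYP-D3(BJ)/def2-SVP in the gas phase. The blind forecast of 22.0 kcal/mol for the barrier in electronic energy above the separated molecules at ωB97M-V/def2-TZVP//B3LYP-D3(BJ)/def2-SVP in the gas phase proved 5.1 kcal/mol too high.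

I keep the saddle point and move the zero. The same saddle point has a barrier that comes to 22.3 kcal/mol above the complex of the two partners, in electronic energy at ωB97M-V/def2-TZVP//B3LYP-D3(BJ)/def2-SVP in the gas phase. I check the gap between the two zeros on the level of the geometry. Counted from the complex of the two partners the barrier in electronic energy at B3LYP-D3(BJ)/def2-SVP in the gas phase is 7.5 kcal/mol higher than counted from the separated molecules. Keep basis-set superposition in mind: with a double-zeta basis, partners that sit close use each other's basis functions, so the complex and the saddle point both come out a few kcal/mol too low relative to the separated molecules.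

Now I keep the structures and change the level. One set of structures, the saddle point and the minima on both sides as optimised at B3LYP-D3(BJ)/def2-SVP, gives a barrier in electronic energy above the separated molecules in the gas phase of 11.1 kcal/mol at B3LYP-D3(BJ)/def2-SVP, 15.2 kcal/mol at B3LYP-D3(BJ)/def2-TZVP, 16.4 kcal/mol at ωB97X-D/6-311+G(d,p), 15.0 kcal/mol at ωB97X-D/def2-SVP and 16.9 kcal/mol at ωB97M-V/def2-TZVP. I take each shift in turn, one at a time. From B3LYP-D3(BJ)/def2-SVP to B3LYP-D3(BJ)/def2-TZVP//B3LYP-D3(BJ)/def2-SVP the barrier, counted from the separated molecules, rises by 4.1 kcal/mol; both barriers are in electronic energy in the gas phase. From B3LYP-D3(BJ)/def2-SVP to ωB97X-D/def2-SVP//B3LYP-D3(BJ)/def2-SVP the barrier, counted from the separated molecules, rises by 3.9 kcal/mol; both barriers are in electronic energy in the gas phase. From B3LYP-D3(BJ)/def2-SVP to ωB97X-D/6-311+G(d,p)//B3LYP-D3(BJ)/def2-SVP the barrier, counted from the separated molecules, rises by 5.3 kcal/mol; both barriers are in electronic energy in the gas phase.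

That leaves the place where the step leads. The path shows a reaction energy of -22.3 kcal/mol between the minima at the two ends of the path, in electronic energy at B3LYP-D3(BJ)/def2-SVP in the gas phase. It also shows a reaction energy of -26.9 kcal/mol between the minima at the two ends of the path, in electronic energy at ωB97M-V/def2-TZVP//B3LYP-D3(BJ)/def2-SVP in the gas phase. The two sides have a reaction energy of -32.2 kcal/mol between the separate, relaxed molecules of the two sides, in electronic energy at ωB97M-V/def2-TZVP//B3LYP-D3(BJ)/def2-SVP in the gas phase. The blind forecast of -27.0 kcal/mol for the reaction energy in electronic energy between the separate, relaxed molecules of the two sides at ωB97M-V/def2-TZVP//B3LYP-D3(BJ)/def2-SVP in the gas phase proved 5.2 kcal/mol too high.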